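`COC(OC)/[CH:4]=[CH:8]/[CH2:6][SiH3:7]>>COC(OC)[C@H:4]([CH:8]=[CH2:6])[SiH3:7]`

`FC(F)(F)c1ccc(/[CH:4]=[CH:8]/[CH2:6][SiH3:7])cc1>>FC(F)(F)c1ccc([C@@H:4]([CH:8]=[CH2:6])[SiH3:7])cc1`

The two reactions shown share their class: either one, taken from left to right as drawn, is a 1,3-silyl shift of an allylsilane.

Same four labelled atoms in both reactions: C4, C8, C6 and Si7, the silicon of the silyl group. Left-hand side of each: an allylsilane, with Si7 on the methylene carbon C6 and a double bond between C4 and C8. Right-hand side of each: its isomer, with Si7 on C4 and a terminal double bond between C8 and C6, so C4 now carries a vinyl group.

Bond changes, the same for both: Si7-C4 forms, and Si7-C6 breaks. C6-C8 rises to a double bond, and C8-C4 drops to a single bond.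

One thing differs, the group on C4. In the dimethoxymethyl member it is a single carbon bearing two methoxy groups. In the 4-(trifluoromethyl)phenyl member it is a benzene ring, joined to C4 through one ring carbon, with the trifluoromethyl group at the ring position opposite that carbon. Note for later: on both sides of both reactions, this group sits directly on C4, an atom whose bonds change. It is next to C8 on the left-hand side and shares C4 with Si7 on the right-hand side. The trifluoromethyl group lies further off, across the ring.

A difference of 1.0 kcal/mol or less is too close to call; above that, the lower reaction energy is the more negative or less positive one; the four numbers rest on the structures optimised at B3LYP-D3(BJ)/def2-SVP, on which the harmonic frequencies are computed at the same level; one definition serves both members: right-hand side less left-hand side, taken between the reactant and the product, each at its lowest located minimum; the reaction energies compared come from the single level B3LYP-D3(BJ)/def2-SVP, for the gas phase; in the zero-point-corrected energy each molecule's electronic energy is raised by the zero-point energy of its harmonic vibrations.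

The dimethoxymethyl member has a reaction energy of 2.1 kcal/mol in electronic energy, the 4-(trifluoromethyl)phenyl member one of 6.5 kcal/mol; the two differ by 4.4 kcal/mol, with the dimethoxymethyl member the lower.

The dimethoxymethyl member's reaction energy in the zero-point-corrected energy amounts to 2.0 kcal/mol, the 4-(trifluoromethyl)phenyl member's to 6.3 kcal/mol, so that the dimethoxymethyl member lies 4.3 kcal/mol lower.

The 4-(trifluoromethyl)phenyl member's reaction energy less the dimethoxymethyl member's equals the energy of an exchange on paper, in which the 4-(trifluoromethyl)phenyl member's reaction runs forwards and the dimethoxymethyl member's backwards.

Between electronic energy and the zero-point-corrected energy the shifts in reaction energy are -0.1 kcal/mol for the dimethoxymethyl member, -0.2 kcal/mol for the 4-(trifluoromethyl)phenyl member; the difference between the two changes by 0.1 kcal/mol, from +4.4 kcal/mol to +4.3 kcal/mol.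

For this class the count runs over 241 pairs, which draw on 183 reactions: the median sizes are 0.2 kcal/mol for the shift of a reaction energy and 0.2 kcal/mol for the change of a difference; in eight pairs out of ten the change stays at 0.3 kcal/mol or less; a lower member is named in electronic energy in 133 pairs; in the zero-point-corrected energy that member stays lower in 120, gives way in none, and the call is too close in 13; this pair is part of that count.

In the case of one more pair from this class, the difference in the zero-point-corrected energy can be put equal to the one in electronic energy, a rule that is off by 0.3 kcal/mol or less eight times out of ten; of the 133 ranked pairs the ranking survives in 120; here the difference is no steadier than a single reaction energy, whose median shift is 0.2 kcal/mol against 0.2 kcal/mol; agreement between the two settings is counted; the accuracy of the harmonic treatment is a separate matter.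

In this pair the difference changes by 0.1 kcal/mol, within the rule's 0.3 kcal/mol; and the dimethoxymethyl member keeps the lower reaction energy from electronic energy to the zero-point-corrected energy.

How often such an estimate holds was counted on some computed cases of the class; for further cases it may hold less often.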